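`C[C:4]1=[C:6](Cl)[CH2:8][O:1][S@:9](=O)[CH2:7]1>>C[C:4]([C:6](Cl)=[CH2:8])=[CH2:7].O=[S:9]=[O:1]`

`COC(=O)[C:6]1=[C:4](C)[CH2:7][S@@:9](=O)[O:1][CH2:8]1>>COC(=O)[C:6]([C:4](C)=[CH2:7])=[CH2:8].O=[S:9]=[O:1]`

As drawn, from left to right, either reaction is a retro-hetero-Diels-Alder loss of sulfur dioxide from a sultine to a diene.

The one thing that differs between the two structures is the group on C6: the chloro member carries a chlorine atom there, and the methoxycarbonyl member carries a methyl ester group, attached through its carbonyl carbon. The rest of the drawing is shared. Each starting molecule is a six-membered ring of C4, C6, C8, O1, S9 and C7, with a double bond between C4 and C6, a methyl group on C4, and a further oxygen doubly bonded to S9. Two bonds break, C7-S9 and C8-O1, and no new bond joins atoms that were apart. C4-C6 drops to a single bond. C7-C4 rises to a double bond, C6-C8 rises to a double bond, and O1-S9 rises to a double bond. The changed group sits on C6, an atom that keeps all its neighbours but stands in two of the bonds that change order. C6 is also directly next to C8, where a ring bond breaks. The ring comes apart into two molecules: sulfur dioxide, built on S9 and O1, and an open-chain diene with methylene ends at C7 and C8, the methyl group on C4 and the changed group on C6.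

All barriers here are electronic energies from one level, B3LYP-D3(BJ)/def2-SVP; the energies in both media rest on the geometries optimised in the gas phase; both members' barriers are counted from the reactant at its lowest located minimum; no lower barrier is named where the two lie within 1.0 kcal/mol. For the chloro member the barrier in the gas phase is 21.7 kcal/mol, for the methoxycarbonyl member it is 17.4 kcal/mol; the methoxycarbonyl member's is the lower by 4.3 kcal/mol. The chloro member comes to a barrier of 21.0 kcal/mol in a conductor-like polarizable continuum model of acetonitrile, the methoxycarbonyl member to one of 18.6 kcal/mol: the two lie 2.4 kcal/mol apart, and the methoxycarbonyl member has the lower barrier. Between the gas phase and the conductor-like model of acetonitrile the two barriers move by -0.7 kcal/mol (the chloro member) and +1.2 kcal/mol (the methoxycarbonyl member); the gap between the two, counted as the methoxycarbonyl member's barrier less the chloro member's, changes from -4.3 kcal/mol to -2.4 kcal/mol, by 1.9 kcal/mol. Among 306 counted pairs that 266 reactions of the class form, a barrier's move has a median size of 0.5 kcal/mol, a gap's move one of 0.5 kcal/mol, and eight of ten gaps move by no more than 1.0 kcal/mol; of the 158 pairs whose gap is called in the gas phase, the order in the conductor-like model of acetonitrile is the same in 134, the reverse in none and too close to call in 24; the class's count takes in this pair too. When a further pair of the class is taken up, the gap in the gas phase stands for the gap in the conductor-like model of acetonitrile, give or take 1.0 kcal/mol in eight cases of ten; a barrier's own median move, 0.5 kcal/mol, does not exceed a gap's 0.5 kcal/mol; the 1.0 kcal/mol comes from the spread of the gaps' moves and says nothing of the error of the continuum model. This pair's gap moves by 1.9 kcal/mol, beyond the allowance of 1.0 kcal/mol; the order of the two holds, with the methoxycarbonyl member the lower in the gas phase as in the conductor-like model of acetonitrile.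

How often such an estimate holds was counted on some computed cases of the class; for further cases it may hold less often.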